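Which bonds have to be made and broken in `CO[C:7]1=[CH:3][C@@H:1](c2cccnc2)[C:6]1=O>>CO[C:7](/[CH:3]=[CH:1]/c1cccnc1)=[C:6]=O`? C6-C1 breaks. No bond forms between atoms that were apart; what gets made here is bond order: C6-C7 rises to a double bond and C3-C1 rises to a double bond, while C7-C3 drops to a single bond.

Now read the structures from the start. What are you looking at in `CO[C:7]1=[CH:3][C@@H:1](c2cccnc2)[C:6]1=O`? It is a cyclobutenone, a four-membered carbon ring that holds a ketone and an alkene. Go round it atom by atom. C6 is the carbonyl carbon, joined to C7 and to C1. C7 carries the methoxy group and is double-bonded to C3. C3 carries one hydrogen. C1 is the saturated ring carbon: it carries one hydrogen and the pyridine ring, it is joined to C3 and C6, and it is the stereocentre of the molecule.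

What do you have once C6-C1 is gone? You have an open chain that runs C1, C3, C7, C6, and that chain is `CO[C:7](=[C:6]=O)/[CH:3]=[CH:1]/c1cccnc1`. Read it from the oxygen end. C6 is now the central carbon of a ketene, double-bonded to its oxygen and to C7. C7 still carries the methoxy group and is joined to C3 by a single bond. C3 is double-bonded to C1, and C1 still carries the pyridine ring. The new alkene is drawn trans, and C1 is a stereocentre no longer. Now count the double bonds outside the pyridine ring: the reactant has two and the product has three. No atom arrives and none leaves, so the two structures are isomers, and this is one step from one minimum to the other.

How high is the barrier to this ring opening?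

Each number in a solvent rests on single points at the gas-phase geometries, in electronic energy at B3LYP-D3(BJ)/def2-SVP, and is set against the gas phase; the barrier is counted from the minimum at the reactant end of the path; up to 0.5 kcal/mol counts as about the same. For this ring opening the calculation finds a barrier of 23.5 kcal/mol in the gas phase. In the conductor-like model acetonitrile raises the barrier by 0.8 kcal/mol and toluene raises it by 0.5 kcal/mol: the second counts as about the same as in the gas phase. In SMD acetonitrile raises the barrier by 1.1 kcal/mol and toluene raises it by 0.8 kcal/mol. For each solvent the two continuum models, the conductor-like one and SMD, give barriers within 0.5 kcal/mol of each other. The charges are IAO charges. The labelled atoms are the ring carbons of the reactant as drawn, C1, C3, C6 and C7, and the bonds that change at them are C6-C1, which breaks, and C6-C7, C3-C1 and C7-C3, which change their order. Signs aside, the labelled atoms bear about as much charge at the transition state as at the reactant end of the path. Of every 100 steps computed alike whose labelled atoms bear about as much charge, signs aside, at the transition state, acetonitrile in the conductor-like model lowers the barrier in 48, leaves it about the same in 35 and raises it in 17: this step is one of the 17 with the higher barrier; in SMD acetonitrile raises this step's barrier.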